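`O=c1o[cH:2][cH:7][cH:5][cH:4]1.CS[C:8]#[C:9]C`

Take the bonds C4-C8 and C2-C9: you have to make both of them in this reaction as drawn, `O=c1o[cH:2][cH:7][cH:5][cH:4]1.CS[C:8]#[C:9]C>>CS[C:8]1=[C:9](C)[C@@H:2]2OC(=O)[C@H:4]1[CH:5]=[CH:7]2`.

As drawn, from left to right, this step is a Diels-Alder reaction of a 2-pyrone with an alkyne.

What do you have on the left? One molecule is `O=c1[cH:4][cH:5][cH:7][cH:2]o1`, a six-membered ring with one ring oxygen and a carbonyl group, and its carbons C2, C7, C5 and C4 form a chain from the ring oxygen round to the carbonyl carbon. The other is the alkyne `C[C:9]#[C:8]SC`, with C8 and C9 joined by the triple bond. What sits at the atoms that react? C2 carries the ring oxygen, and C4 carries the carbonyl carbon. C8 bears the methylthio group through its sulfur, and C9 bears a methyl group. Which end meets which? C8 bonds to C4, and C9 bonds to C2. And what is gone on the right? As drawn, no pair of atoms comes apart; you only redraw the bonds between atoms that stay joined. C4-C5 drops to a single bond, C7-C2 drops to a single bond, and C5-C7 rises to a double bond. C8-C9, a triple bond in the alkyne, is a double bond in the product. That product, `CSC1=C(C)[C@H]2C=C[C@@H]1C(=O)O2`, is one molecule: a six-membered carbon ring spanned by the ester group.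

The class is one in which two molecules become one; the level is B3LYP-D3(BJ)/def2-SVP in the gas phase, for geometries and harmonic frequencies too; each reaction energy is the difference between the separate, relaxed molecules of the two sides: what the product side has, less what the reactant side has; each species counts as an ideal gas at 1 atm, 298.15 K. The correction of this step is +18.5 kcal/mol: its reaction energy is -36.4 kcal/mol in electronic energy and -17.9 kcal/mol in free energy. Two molecules end as one, so free motion has turned into vibration: the entropy term alone comes to +15.9 kcal/mol; the remaining +2.6 kcal/mol of the correction comes from zero-point energy and thermal enthalpy. Across all classes, over 22,021 computed steps in which two molecules become one (none larger than 28 non-hydrogen atoms), the middle one of the corrections is +18.1 kcal/mol; four in five stay between +16.1 kcal/mol and +19.7 kcal/mol; for a step whose class is not counted, that gives: electronic reaction energy plus 18.1 kcal/mol, margin 2.0 kcal/mol. The margin is too narrow for some kinds of joining, though, whose correction is only about 15 kcal/mol. +18.1 kcal/mol is the median correction of 389 counted steps of this one class; four in five of them lie from +16.6 kcal/mol to +18.9 kcal/mol; this step lies inside that range. On a further step of the class the estimate of the reaction energy in free energy is its electronic reaction energy plus 18.1 kcal/mol, give or take 1.5 kcal/mol, that range's farthest reach from its median; the margins told here describe the correction's spread, not the reaction energy's accuracy. On this step the coarser rule gives -18.3 kcal/mol against -17.9 kcal/mol computed: 0.4 kcal/mol apart, inside the coarser rule's margin of 2.0 kcal/mol. With the class known, -36.4 kcal/mol plus 18.1 kcal/mol comes to -18.3 kcal/mol, which leaves 0.4 kcal/mol to the computed -17.9 kcal/mol, inside the class's margin of 1.5 kcal/mol; of the two rules neither lands nearer.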